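`Br[C:3]([CH:7]=[CH2:9])=[CH2:6].COC[C:8](C)=[S:5]`

The structures as drawn place a bromine atom on C3 of the diene, and a methyl group and a methoxymethyl group on the thiocarbonyl carbon C8: `Br[C:3]([CH:7]=[CH2:9])=[CH2:6].COC[C:8](C)=[S:5]>>COC[C@:8]1(C)[CH2:9][CH:7]=[C:3](Br)[CH2:6][S:5]1`. As drawn, from left to right, this step is a hetero-Diels-Alder reaction of a diene with a thiocarbonyl compound. The diene `[CH2:9]=[CH:7][C:3](=[CH2:6])Br` is a butadiene with one bromine substituent, its two carbon-carbon double bonds being C3-C6 and C9-C7, linked by the single bond C7-C3. The thiocarbonyl compound `COC[C:8](C)=[S:5]` has its one double bond between C8 and S5. On the other side stands a single molecule, `COC[C@:8]1(C)[CH2:9][CH:7]=[C:3](Br)[CH2:6][S:5]1`, a six-membered ring that holds one sulfur atom and one carbon-carbon double bond, and the bromine atom lies on that double bond. Two bonds form. C9-C8 joins the thiocarbonyl carbon to the methylene end of the diene beside C7, and C6-S5 joins sulfur to the methylene end beside the bromine-bearing C3. No atom leaves either molecule, and no connection between two atoms is broken. C8-S5 drops to a single bond, C9-C7 drops to a single bond and C3-C6 drops to a single bond, while C7-C3 rises to a double bond. C8 is a stereocentre in the product, drawn as one configuration. In this class two molecules become one; a single level serves throughout, B3LYP-D3(BJ)/def2-SVP in the gas phase, for geometries and harmonic frequencies too; for both reaction energies the reactant side's energy is taken off the product side's: a difference between the separate, relaxed molecules of the two sides. The correction of this step is +4.6 kcal/mol: its reaction energy is -41.8 kcal/mol in electronic energy and -37.2 kcal/mol with zero-point energy. Zero-point energy is what vibrations hold even at absolute zero, and the correction is its change from the reactant side to the product side; two molecules end as one, so free motion has turned into further vibrations, and the product side holds more zero-point energy. Across all classes, over 30,156 computed steps in which two molecules become one (none larger than 28 non-hydrogen atoms), the median correction is +4.5 kcal/mol, four in five from +3.4 kcal/mol to +5.6 kcal/mol; so the rule by the count of molecules reads, for a step of no known class: its electronic reaction energy plus 4.5 kcal/mol, with 1.1 kcal/mol as the margin. That count is mostly of cycloadditions, though, and a whole class of any kind can lie outside its margin. For the 160 steps counted in this class alone the correction has a median of +3.9 kcal/mol and spans +3.1 kcal/mol to +4.7 kcal/mol in four cases of five; this step's own correction lies inside that range. The class's rule gives a further step's reaction energy with zero-point energy as its electronic reaction energy plus 3.9 kcal/mol, and its margin is 0.8 kcal/mol, and at least four in five of the counted corrections lie that near the median; what the margin covers is the correction's spread, not the error of a reaction energy. This step by the count of molecules: -37.3 kcal/mol, against -37.2 kcal/mol from the calculation, a gap of 0.1 kcal/mol, inside the count's margin of 1.1 kcal/mol. Worked with the class's median, -41.8 kcal/mol plus 3.9 kcal/mol comes to -37.9 kcal/mol, which lies 0.7 kcal/mol from the computed -37.2 kcal/mol, inside the class's margin of 0.8 kcal/mol; here the rule by the count of molecules comes nearer.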